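`N#C[C:8]1([OH:3])C[CH2:7]1.[CH2:6]=[CH2:1]`

What becomes of the barrier of a step like this when it is quoted in one kind of energy and then in another, and what margin do I keep on a further step of its class?

Begin with the ring of six reacting atoms at the saddle point, H3, O3, C8, C7, C1 and C6, in this step: `N#C[C:8]1([OH:3])C[CH2:7]1.[CH2:6]=[CH2:1]>>N#C[C:8](C[CH2:7][CH2:1][CH3:6])=[O:3]`. The steps classed with this one are steps that start from two molecules, taken from a public data set and computed anew; they share one pattern of bonds with it: a carbon-carbon bond forms, a carbon-hydrogen bond forms, a carbon-carbon bond breaks, a hydrogen-oxygen bond breaks, a carbon-oxygen single bond becomes a double bond and a carbon-carbon double bond becomes a single bond. For the class it counts which bonds change and which of them share an atom, nothing else in the molecules; no member has more than 10 non-hydrogen atoms.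

Now take the molecules in turn. One of them, `N#C[C:8]1([OH:3])C[CH2:7]1`, is a three-membered carbon ring. C8 is the ring carbon that carries the substituents: a hydroxyl group, O3-H3, and a cyano group. Its two ring neighbours are C7 and an unlabelled methylene, and C7 is a methylene as well. The other molecule, `[CH2:6]=[CH2:1]`, is ethene, with C1 and C6 as its two methylene ends.

At the oxygen, O3-H3 breaks and C6-H3 forms, which puts the hydroxyl hydrogen on the ethene carbon C6. In the three-membered ring, C7-C8 breaks, and the ring opens at that bond. C7-C1 forms, joining the ring methylene to the other ethene carbon. C8-O3 rises to a double bond and C1-C6 drops to a single bond. The product, `[CH3:6][CH2:1][CH2:7]C[C:8](=[O:3])C#N`, is an open chain with a new carbonyl group at C8, which bears the cyano group and the unlabelled methylene; C6 is a new methyl end.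

Both barriers count from the separated molecules, at B3LYP-D3(BJ)/def2-SVP, with geometries and harmonic frequencies of that level, as ideal gases at 298.15 K and 1 atm each; in this class two molecules meet at the saddle point. A Gibbs free energy of activation adds to the electronic barrier the changes in zero-point energy, thermal enthalpy and, times minus the temperature, entropy. This step's barrier is 35.7 kcal/mol in electronic energy and 45.2 kcal/mol in free energy: a correction of +9.5 kcal/mol. +11.8 kcal/mol is the entropy term by itself: where two molecules moved and turned freely, one unit does so at the saddle point, and the rest has become vibration. +9.3 kcal/mol is the median correction over 67 of the class's steps, and +7.6 kcal/mol to +10.8 kcal/mol holds four in five of them; the step told here lies inside that range. The rule to carry over: electronic barrier plus 9.3 kcal/mol gives the barrier in free energy, within 1.7 kcal/mol for at least four in five counted steps. Checked on this step itself: 45.0 kcal/mol from the rule, 45.2 kcal/mol from the calculation, a distance of 0.2 kcal/mol, inside the margin. With the geometries unchanged, a better level, ωB97M-V/def2-TZVP, gives this step an electronic barrier of 45.7 kcal/mol.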